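`[CH:3]#[N+:1][S-:2].C/[CH:6]=[N:7]/C>>C[C@@H:6]1[S:2][N:1]=[CH:3][N:7]1C`

`N#CC[C:3]#[N+:1][S-:2].C/[CH:6]=[N:7]/C>>C[C@H:6]1[S:2][N:1]=[C:3](CC#N)[N:7]1C`

The pair shown is made of two reactions of a single class: from left to right as drawn, a 1,3-dipolar cycloaddition of a nitrile sulfide to an imine each time.

The single change between the two structures is the group on C3: the hydrogen member carries a hydrogen there, the cyanomethyl member a cyanomethyl group. On the left-hand side of each reaction stand two molecules: the nitrile sulfide, with its chain of C3, N1 and S2, and the imine, in which N7 is double-bonded to C6 and each of these two atoms bears a methyl group. On the right-hand side of each stands a single molecule, a five-membered ring of one sulfur, two nitrogen and two carbon atoms. Its ring atoms run in the sequence S2, N1, C3, N7, C6. For both members the right-hand side has two bonds that the left-hand side lacks: C3-N7 and S2-C6. No bond between two atoms is gone. The drawn order changes at two places: C3-N1, triple on the left, is double on the right, and N7-C6, double on the left, is single on the right. The changed group stands on the terminal carbon of the nitrile sulfide on the left and on the ring carbon between N1 and N7 on the right, in each case directly on an atom whose bonds change.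

What is compared throughout is the electronic reaction energy at B3LYP-D3(BJ)/def2-SVP; the same structures, those optimised in the gas phase, are used in both media; right-hand side less left-hand side, taken between the separate, relaxed molecules of the two sides: that is either member's reaction energy; lower means more negative or less positive, and a lower member is named only where the two differ by more than 1.0 kcal/mol.

The hydrogen member's reaction energy in the gas phase amounts to -44.4 kcal/mol, the cyanomethyl member's to -48.4 kcal/mol; the cyanomethyl member's reaction energy is the lower of the two, by 4.0 kcal/mol.

In a conductor-like polarizable continuum model of acetonitrile, -43.0 kcal/mol is computed as the reaction energy of the hydrogen member, -45.5 kcal/mol as that of the cyanomethyl member; the cyanomethyl member's reaction energy is the lower of the two, by 2.5 kcal/mol.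

The cyanomethyl member's reaction energy less the hydrogen member's equals the energy of an exchange on paper, in which the cyanomethyl member's reaction runs forwards and the hydrogen member's backwards.

The shifts from the gas phase to the conductor-like model of acetonitrile are +1.4 kcal/mol (the hydrogen member) and +2.9 kcal/mol (the cyanomethyl member); that takes the difference from -4.0 kcal/mol to -2.5 kcal/mol: a change of 1.5 kcal/mol.

For this class the count runs over 67 pairs, which draw on 56 reactions: signs aside, the median is 2.6 kcal/mol for a reaction energy's shift and 1.8 kcal/mol for a difference's change, and 2.4 kcal/mol bounds the change in eight pairs out of ten; a lower member is named in the gas phase in 51 pairs; in the conductor-like model of acetonitrile that member stays lower in 48, gives way in 1, and the call is too close in 2; that count includes this pair.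

If a further pair from the class is to be judged, the difference in the conductor-like model of acetonitrile can be put equal to the one in the gas phase, a rule that is off by 2.4 kcal/mol or less eight times out of ten; the lower member stays the lower in 48 of 51 pairs that can be ranked; the 1.8 kcal/mol of a difference compares with 2.6 kcal/mol for a reaction energy on its own: larger, though not double; what is measured is the change of medium, not the error of the continuum model.

Held against that rule, this pair's difference changes by 1.5 kcal/mol, within the rule's 2.4 kcal/mol; and the cyanomethyl member keeps the lower reaction energy from the gas phase to the conductor-like model of acetonitrile.

How often such an estimate holds was counted on some computed cases of the class; for further cases it may hold less often.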